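`O=[S:8]1(=O)[CH2:5][C:3](c2ccco2)=[CH:2][C@H:7]1c1ccccc1>>O=[S:8]=O.c1ccc(/[CH:7]=[CH:2]/[C:3](c2ccco2)=[CH2:5])cc1`

`O=[S:8]1(=O)[CH2:5][C:3](F)=[CH:2][C@@H:7]1c1ccccc1>>O=[S:8]=O.F[C:3](=[CH2:5])/[CH:2]=[CH:7]/c1ccccc1`

As drawn, from left to right, either reaction is a cheletropic loss of sulfur dioxide from a 3-sulfolene to a diene.

The 2-furyl member and the fluoro member share one five-membered ring, closed by S8, C5, C3, C2 and C7. S8 carries two oxygen atoms and links the two saturated ring carbons, the methylene carbon C5 and the methine carbon C7. C7 bears a phenyl group and is the one stereocentre of each reactant. The ring double bond joins C3 and C2. In both members the C5-S8 and C7-S8 bonds break, and no new bond forms between separate atoms as drawn. Within the carbon chain, C5-C3 rises to a double bond, C2-C7 rises to a double bond, and C3-C2 drops to a single bond. The one group that differs stands on C3. In the 2-furyl member it is a five-membered ring of four carbons and one oxygen, joined to C3 through the carbon next to that oxygen; in the fluoro member it is a single fluorine atom. C3 is an end of neither breaking bond. It is directly bonded to C5, an end of the C5-S8 bond, and it is an end of both C5-C3 and C3-C2. Each member gives sulfur dioxide, made up of S8 and its two oxygen atoms, and an open-chain diene. In that diene C5 is a terminal methylene carbon, C3 carries the group that differs, C7 carries the phenyl group, and the C2-C7 double bond is drawn trans.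

No structure is optimised anew for the other kind of energy: geometries and harmonic frequencies are those of B3LYP-D3(BJ)/def2-SVP; for either member a barrier is the height above the reactant at its lowest located minimum; the numbers compared are barriers at B3LYP-D3(BJ)/def2-SVP in the gas phase; two barriers that lie 1.0 kcal/mol or less apart count as too close to call; for the free energies every molecule counts as an ideal gas at 1 atm and 298.15 K.

In electronic energy one finds a barrier of 15.9 kcal/mol for the 2-furyl member and of 14.6 kcal/mol for the fluoro member: the two lie 1.3 kcal/mol apart, and the fluoro member has the lower barrier.

In free energy the barrier is 13.7 kcal/mol for the 2-furyl member and 12.0 kcal/mol for the fluoro member, a gap of 1.7 kcal/mol with the fluoro member as the lower.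

With the change of the kind of energy the 2-furyl member's barrier moves by -2.2 kcal/mol and the fluoro member's by -2.6 kcal/mol: the gap (the fluoro member's barrier less the 2-furyl member's) goes from -1.3 kcal/mol to -1.7 kcal/mol and so moves by 0.4 kcal/mol.

Across 397 counted pairs of 293 reactions in this class, the sizes of the moves have these medians: 2.5 kcal/mol for a barrier, 0.4 kcal/mol for a gap; for eight of ten gaps the move is 1.2 kcal/mol or less; where the gap is called in electronic energy, in 225 pairs, the order holds in free energy in 179, turns in none and is too close to call in 46; the count holds this pair too.

Should a further pair of this class come up, what the gap is in electronic energy serves as the estimate in free energy, and 1.2 kcal/mol is what eight of ten keep within; a barrier by itself moves by 2.5 kcal/mol in the median, at least twice as far as a gap (0.4 kcal/mol); none of these numbers says how accurate the harmonic treatment is.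

This pair's own move of the gap, 0.4 kcal/mol, lies within the 1.2 kcal/mol of eight in ten; the order of the two holds, with the fluoro member the lower in electronic energy as in free energy.

How often such an estimate holds was counted on some computed cases of the class; for further cases it may hold less often.

B3LYP-D3(BJ)/def2-SVP puts the electronic barriers too low: on the same geometries ωB97M-V/def2-TZVP gives 30.0 kcal/mol for the 2-furyl member and 28.0 kcal/mol for the fluoro member.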